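Problem. The reaction is `C[N:3](C)[NH:4][CH2:5][C:9](=O)O>>[NH:4]=[CH2:5].C[N:3](C)[C:9](=O)O`, in which one molecule gives two. How high is the barrier above the reactant, and where between reactant and products does the transition state stand? The energies are electronic energies at B3LYP-D3/TZVP in the gas phase, each side as the set optimised it, each molecule on its own: the energies and the saddle point come from the RGD1 data set, which assigned the saddle point to this reaction with a trained classifier and reports no path followed from it at a DFT level. Ours are the bond orders (Wiberg, IAO basis) and the IAO charges, at B3LYP-D3(BJ)/def2-SVP on the set's geometries.

Solution. What has to be known at the start is which bonds change. In the reactant `C[N:3](C)[NH:4][CH2:5][C:9](=O)O`, N3 is bonded to N4, N4 to C5, and C5 to the carboxyl carbon C9. In the products C9 sits on N3, and N4 and C5 make up the small imine. So N3-C9 forms, while C5-C9 breaks and N3-N4 breaks. The reacting atoms form a ring of four atoms at the transition state.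

What would one expect from the structures alone? The forecaster reasoned that a four-membered arrangement of this kind should cost much energy. It reasoned that the weak bond between the two nitrogens and the acceptor character of the carboxyl carbon should pull the estimate down within its range. The forecaster thought that the nitrogen-nitrogen bond would stretch easily. It expected the carbon-carbon bond to be markedly stretched as well.

How stretched are the two breaking bonds? The optimised saddle point has lengths of 1.58 Å for N3-C9 and 1.86 Å for C5-C9 and 1.98 Å for N3-N4 at the transition state. On the carbon-carbon bond, the forecast of 2.00 Å for C5-C9 was 0.14 Å too long, which counts as a hit. The forecast of 2.10 Å for N3-N4 was 0.12 Å too long, which counts as a hit.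

Where does the transition state stand? Counted in bond orders, on average the three forming and breaking bonds stand at 54% of their change in bond order, and this is a central transition state.

How high is the climb? The calculation finds a 61.2 kcal/mol barrier above the reactant. As to that height: the blind forecast of 72.0 kcal/mol for the barrier was 10.8 kcal/mol too high. What lies on the other side? The two products come with a reaction energy of -12.5 kcal/mol. The way back then has a 73.6 kcal/mol reverse barrier above the separate products.

The answer: a barrier of 61.2 kcal/mol above the reactant at B3LYP-D3/TZVP; a central transition state.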